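Which bonds have to be made and broken in `CC(C)C[C:3](=[O:8])[CH:2]=[C:4]=[O:1].[CH:6]#[CH:7]>>CC(C)C[c:3]1[o:8][cH:6][cH:7][c:4](=[O:1])[cH:2]1`, and between which labelled atoms?

The step drawn here, read from left to right, is a [4+2] cycloaddition of an alpha-oxoketene with an alkyne to a 4H-pyran-4-one.

Two bonds have to be made: O8-C6, from the ketone oxygen to one acetylene carbon, and C4-C7, from the ketene carbon to the other. Neither molecule loses an atom, so no link between two atoms is broken outright. In `CC(C)C[C:3](=[O:8])[CH:2]=[C:4]=[O:1]`, C4 carries O1 by a double bond and is joined to C2 by a second double bond. C2 bears one hydrogen and links C4 to C3, a ketone carbon with O8 doubly bonded to it and an isobutyl group as its third neighbour. The partner `[CH:6]#[CH:7]` is acetylene, with the triple bond C6-C7 and one hydrogen on each of these carbons. On the right stands `CC(C)C[c:3]1[cH:2][c:4](=[O:1])[cH:7][cH:6][o:8]1`, a six-membered ring of O8, C6, C7, C4, C2 and C3, with O1 outside the ring on C4. Written with localised bonds, this ring has a new double bond in place of the triple bond C6-C7. O8-C3 drops to a single bond, C2-C4 drops to a single bond, and C3-C2 rises to a double bond.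

Only the level of the energy changes: the geometries are those of B3LYP-D3(BJ)/def2-SVP; each reaction energy is taken between the separate, relaxed molecules of the two sides; the comparison is of electronic energies in the gas phase. For this step the calculation gives a reaction energy of -65.1 kcal/mol at B3LYP-D3(BJ)/def2-SVP and of -57.5 kcal/mol at B3LYP-D3(BJ)/def2-TZVP; the shift is +7.6 kcal/mol. In this class, with 277 steps counted, the median shift is +7.7 kcal/mol, with eight of ten between +7.0 kcal/mol and +8.8 kcal/mol; among those counted, this step lies inside that span. As to a further step of the class, add 7.7 kcal/mol to the value at B3LYP-D3(BJ)/def2-SVP, and the result estimates its reaction energy at B3LYP-D3(BJ)/def2-TZVP; the margin is 1.1 kcal/mol (how far the span above reaches from its median); such a margin covers the move from one level to the other and says nothing of the error left at the second. Worked on this step, -65.1 kcal/mol plus 7.7 kcal/mol makes -57.4 kcal/mol; the calculation at B3LYP-D3(BJ)/def2-TZVP has -57.5 kcal/mol, 0.1 kcal/mol away, inside the margin.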